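`O=S(=O)(c1cc[c:2](-[n:4]2[c:6](-[c:8]3[c:1](cc(c[cH:5]3)Cl)[Cl:7])[cH:9]c(C(CC)=O)c2C)cc1)N`

A dichlorophenyl ring and a five-membered pyrrole ring flank the moving part, the bond C8-C6, in this structure: `O=S(=O)(c1cc[c:2](-[n:4]2[c:6](-[c:8]3[c:1](cc(c[cH:5]3)Cl)[Cl:7])[cH:9]c(C(CC)=O)c2C)cc1)N`. Next to the axis, C5 bears a hydrogen, C1 bears a chlorine, C9 bears a hydrogen and N4 bears an aryl ring. The pyrrole ring also carries a methyl group and a propanoyl group on the side away from C6, and the ring on N4 bears a sulfonamide group at its para position. The step is the passage of two linked aromatic rings through one plane. Going through the plane brings C1 past C9 and C5 past N4. Behind the energies and geometries stands OrbMol v2, which is a neural network potential.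

The forecaster judged that the dichlorophenyl ring began strongly turned out of the pyrrole plane, as the chlorine on C1 needed room and the other edge of the ring faced the aryl group on N4. That aryl group, the forecaster reasoned, stood roughly upright between the methyl and the dichlorophenyl ring, leaving the two aryl rings in a loose face-to-edge stack, while conjugation with the electron-rich pyrrole favoured flattening only weakly. The stated path looked the easier of the two passages, as the chlorine met the small hydrogen on C9 instead of the substituted nitrogen, and the splayed substituents of the five-membered ring opened the gap there. The forecaster gave equal weight to H5 pushing past N4 and the ipso carbon C2, with in-plane bending at C6 and C8 and some turning of the sulfonamide-bearing ring relieving part of the strain. Regained conjugation at the flat form was taken to offset a small part of this cost, and the two contacts together suggested a moderate barrier, low enough for rapid rotation.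

Counting starts at the starting form, with gas-phase electronic energy. The computation returns a climb of 8.7 kcal/mol to the saddle point. The barrier rests on one starting conformer. For the barrier the forecast stood at 8.0 kcal/mol, 0.7 kcal/mol too low. The end lies at 0.3 kcal/mol against the start, which counts as level. At the top the twist about C8-C6 comes to 0°; it is about 60° at the outset and about 70° at the finish. The forecast of 60° for the twist at the start met the computed value. Two contacts mark the passage through the plane. Where C1 passes C9, Cl7···H9 closes to 2.37 Å at the top. Where C5 passes N4, H5···C2 closes to 2.18 Å at the top. The framework around the moving part gives further readings. At the outset C8-C6 is 1.47 Å, at the top 1.48 Å, at the finish 1.47 Å. At the outset the angle C8-C6-N4 is 121°, at the top 125°, at the finish 121°. The dihedral angle C1-C8-C6-N4 measures 180° at the top. The potential aims to copy ωB97M-V in def2-TZVPD. The group joined through N4-C2 turns as well. The passage with C1 facing N4 was not computed.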